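Two bonds to make in `CO[c:1]1o[cH:2][cH:7][cH:4]1.FC[CH:6]=[O:9]>>CO[C@@:1]12O[C@@H:2]([CH:7]=[CH:4]1)[C@@H:6](CF)[O:9]2`: C2-C6 and C1-O9. Nothing is drawn as broken outright. What changes instead is the bonding inside both partners: C6-O9 drops to a single bond, C2-C7 drops to a single bond, C4-C1 drops to a single bond, and C7-C4 rises to a double bond.

Reminder of who is who. In `CO[c:1]1[cH:4][cH:7][cH:2]o1`, C1 carries the methoxy group and is bonded to the ring oxygen, and C2 is the other ring carbon bonded to that oxygen. C4 and C7 are the two ring carbons between them. In `[O:9]=[CH:6]CF`, C6 is the carbonyl carbon, carrying the fluoromethyl group, and O9 is the carbonyl oxygen. The step drawn here, read from left to right, is a hetero-Diels-Alder reaction of a diene with a heterodienophile.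

The saddle point and the minima on both sides were optimised at B3LYP-D3(BJ)/def2-SVP, and every other level here is a single point on those structures. At the saddle point the reacting atoms form a ring of six atoms, and the shape is endo.

Open questions for later me: how high is the barrier at the geometry's own level, what does each other level give on these structures, and how large is each shift?

Convention first: unless the sentence names something else, read every energy as electronic energy at B3LYP-D3(BJ)/def2-SVP in the gas phase and every barrier as measured from the separated molecules. The geometry's own level has a barrier of 8.0 kcal/mol at B3LYP-D3(BJ)/def2-SVP in the gas phase, in electronic energy, above the separated molecules. A swap of basis set brings a barrier of 6.6 kcal/mol at B3LYP-D3(BJ)/6-31G(d)//B3LYP-D3(BJ)/def2-SVP in the gas phase, in electronic energy, above the separated molecules. The next two levels share a name and differ in basis set. One of them has a barrier of 9.9 kcal/mol at ωB97X-D/def2-SVP//B3LYP-D3(BJ)/def2-SVP in the gas phase, in electronic energy, above the separated molecules. Its partner comes with a barrier of 11.7 kcal/mol at ωB97X-D/6-311+G(d,p)//B3LYP-D3(BJ)/def2-SVP in the gas phase, in electronic energy, above the separated molecules. Two further levels remain, starting with a barrier of 10.9 kcal/mol at ωB97M-V/def2-TZVP//B3LYP-D3(BJ)/def2-SVP in the gas phase, in electronic energy, above the separated molecules. The list closes on a barrier of 12.4 kcal/mol at M06-2X/def2-TZVP//B3LYP-D3(BJ)/def2-SVP in the gas phase, in electronic energy, above the separated molecules.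

Now the two ends of the step, in the same order of levels. The starting entry is a reaction energy of -4.8 kcal/mol at B3LYP-D3(BJ)/def2-SVP in the gas phase, in electronic energy, between the separate, relaxed molecules of the two sides. The basis-set swap brings a reaction energy of -6.7 kcal/mol at B3LYP-D3(BJ)/6-31G(d)//B3LYP-D3(BJ)/def2-SVP in the gas phase, in electronic energy, between the separate, relaxed molecules of the two sides. The shared-name pair opens with a reaction energy of -8.6 kcal/mol at ωB97X-D/def2-SVP//B3LYP-D3(BJ)/def2-SVP in the gas phase, in electronic energy, between the separate, relaxed molecules of the two sides. Its partner has a reaction energy of -5.5 kcal/mol at ωB97X-D/6-311+G(d,p)//B3LYP-D3(BJ)/def2-SVP in the gas phase, in electronic energy, between the separate, relaxed molecules of the two sides. Then comes a reaction energy of -8.4 kcal/mol at ωB97M-V/def2-TZVP//B3LYP-D3(BJ)/def2-SVP in the gas phase, in electronic energy, between the separate, relaxed molecules of the two sides. The list closes on a reaction energy of -6.4 kcal/mol at M06-2X/def2-TZVP//B3LYP-D3(BJ)/def2-SVP in the gas phase, in electronic energy, between the separate, relaxed molecules of the two sides.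

Last job: each barrier against the geometry's own level, same order again. For the basis-set swap, going from B3LYP-D3(BJ)/def2-SVP to B3LYP-D3(BJ)/6-31G(d)//B3LYP-D3(BJ)/def2-SVP, in electronic energy in the gas phase, lowers the barrier, counted from the separated molecules, by 1.4 kcal/mol. On to the shared-name pair, where going from B3LYP-D3(BJ)/def2-SVP to ωB97X-D/def2-SVP//B3LYP-D3(BJ)/def2-SVP, in electronic energy in the gas phase, raises the barrier, counted from the separated molecules, by 1.9 kcal/mol. For its partner, going from B3LYP-D3(BJ)/def2-SVP to ωB97X-D/6-311+G(d,p)//B3LYP-D3(BJ)/def2-SVP, in electronic energy in the gas phase, raises the barrier, counted from the separated molecules, by 3.7 kcal/mol. Of the remaining two, going from B3LYP-D3(BJ)/def2-SVP to ωB97M-V/def2-TZVP//B3LYP-D3(BJ)/def2-SVP, in electronic energy in the gas phase, raises the barrier, counted from the separated molecules, by 2.9 kcal/mol. And to close, going from B3LYP-D3(BJ)/def2-SVP to M06-2X/def2-TZVP//B3LYP-D3(BJ)/def2-SVP, in electronic energy in the gas phase, raises the barrier, counted from the separated molecules, by 4.4 kcal/mol.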